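Start with what the drawing shows. The reactant `C[CH:8]1O[CH2:6][CH:9](C)[O:1][O:7]1` is a six-membered ring that holds two neighbouring oxygen atoms, O1 and O7, and a third oxygen between C8 and C6. C8 carries a methyl group and sits between O7 and that ring oxygen. C9 carries the other methyl group and is bonded to O1 and to the methylene carbon C6. The products are `C/[CH:9]=[O+:1]\[O-:7]` and the three-membered ring `C[C@H:8]1O[CH2:6]1`.

Which bonds must change to get there? C8-O7 breaks and C9-C6 breaks, and this frees the fragment made of C9, O1 and O7. C8-C6 forms, so the three-membered ring closes over the oxygen that already joins these two carbons. C9-O1 rises to a double bond. At the saddle point the reacting atoms form a ring of five atoms.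

What has to be known before any energy is quoted? The convention: unless something else is named, an energy here is an electronic energy at B3LYP-D3(BJ)/def2-SVP in the gas phase, and a barrier is counted from the minimum at the reactant end of the path. The saddle point and the minima on both sides were optimised at that level, and every other level is a single point on those geometries.

How high is the climb, and how does the number depend on the level that is named with it? The calculation gives a 106.4 kcal/mol barrier in electronic energy above the minimum at the reactant end of the path at B3LYP-D3(BJ)/def2-SVP in the gas phase. For the same step it gives a 106.6 kcal/mol barrier in electronic energy above the minimum at the reactant end of the path at B3LYP/def2-SVP//B3LYP-D3(BJ)/def2-SVP in the gas phase. The third level gives a 109.9 kcal/mol barrier in electronic energy above the minimum at the reactant end of the path at ωB97M-V/def2-TZVP//B3LYP-D3(BJ)/def2-SVP in the gas phase.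

Where does the path end in energy? The calculation gives a reaction energy of 65.5 kcal/mol in electronic energy between the minima at the two ends of the path at B3LYP-D3(BJ)/def2-SVP in the gas phase. Next to it stands a reaction energy of 63.2 kcal/mol in electronic energy between the minima at the two ends of the path at B3LYP/def2-SVP//B3LYP-D3(BJ)/def2-SVP in the gas phase. The third value is a reaction energy of 65.7 kcal/mol in electronic energy between the minima at the two ends of the path at ωB97M-V/def2-TZVP//B3LYP-D3(BJ)/def2-SVP in the gas phase.

How much does the barrier move against the geometry's own level? For this saddle point, going from B3LYP-D3(BJ)/def2-SVP to B3LYP/def2-SVP//B3LYP-D3(BJ)/def2-SVP, in electronic energy in the gas phase, moves the barrier, counted from the minimum at the reactant end of the path, by 0.1 kcal/mol, which counts as about the same. In turn, going from B3LYP-D3(BJ)/def2-SVP to ωB97M-V/def2-TZVP//B3LYP-D3(BJ)/def2-SVP, in electronic energy in the gas phase, raises the barrier, counted from the minimum at the reactant end of the path, by 3.5 kcal/mol.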